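Question: how high is the barrier of the step `FC(F)(F)[C:3]([CH:7]=[CH2:2])=[CH2:8].O=C1C=C(Br)C(=O)[CH:1]=[CH:9]1>>O=C1C=C(Br)C(=O)[C@H:1]2[CH2:8][C:3](C(F)(F)F)=[CH:7][CH2:2][C@@H:9]12`, and how does that number depend on the starting point of the count and on the level?

In `[CH2:2]=[CH:7][C:3](=[CH2:8])C(F)(F)F` the trifluoromethyl group sits on C3, which also carries the methylene end C8 and is bonded to C7, and C7 carries the second methylene end C2. In `O=C1[CH:9]=[CH:1]C(=O)C(Br)=C1` the ring atoms C1 and C9 each bear one hydrogen and each stand next to a carbonyl carbon, while the bromine sits on the other carbon-carbon double bond of the ring. The new bonds are C2-C9 and C8-C1, and the reacting atoms form a ring of six atoms at the exo transition state. C3-C7 rises to a double bond. C2-C7 drops to a single bond, C3-C8 drops to a single bond and C1-C9 drops to a single bond.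

The step drawn here, read from left to right, is a Diels-Alder reaction.

From these structures the forecaster reasoned that the two carbonyl groups should activate the reacting ring double bond. The forecaster thought the bromine would add to that effect through the ring. It expected the trifluoromethyl group to deactivate the open-chain partner and to raise the cost of reaching the transition state. The forecaster judged that the two effects would partly offset. The forecaster reasoned that the reaction energy should be negative, with two pi bonds becoming two sigma bonds. It expected the lost conjugation of the ring double bond to reduce that gain somewhat. The forecaster thought the trifluoromethyl group would hardly alter this balance.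

One convention serves what comes next: the level is ωB97M-V/def2-TZVP//B3LYP-D3(BJ)/def2-SVP in the gas phase and the energies are given in electronic energy, unless something else is named; a barrier is counted from the separated molecules. For the step as drawn, the calculation arrives at a barrier of 14.9 kcal/mol in electronic energy above the separated molecules at ωB97M-V/def2-TZVP//B3LYP-D3(BJ)/def2-SVP in the gas phase. The blind forecast of 17.0 kcal/mol for the barrier in electronic energy above the separated molecules at ωB97M-V/def2-TZVP//B3LYP-D3(BJ)/def2-SVP in the gas phase lies 2.1 kcal/mol over the calculated value. The calculation then yields a reaction energy in electronic energy between the separate, relaxed molecules of the two sides at ωB97M-V/def2-TZVP//B3LYP-D3(BJ)/def2-SVP in the gas phase that comes to -47.9 kcal/mol. On this quantity, the blind forecast of -33.0 kcal/mol for the reaction energy in electronic energy between the separate, relaxed molecules of the two sides at ωB97M-V/def2-TZVP//B3LYP-D3(BJ)/def2-SVP in the gas phase lies 14.9 kcal/mol over the calculated value.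

The starting point is the next matter. The other zero gives a barrier of 20.5 kcal/mol in electronic energy above the complex of the two partners at ωB97M-V/def2-TZVP//B3LYP-D3(BJ)/def2-SVP in the gas phase.

The second matter is the level. With the saddle point and the minima on both sides kept as optimised at B3LYP-D3(BJ)/def2-SVP, the barrier in electronic energy above the separated molecules in the gas phase comes to 8.1 kcal/mol at B3LYP-D3(BJ)/def2-SVP, 7.5 kcal/mol at B3LYP-D3(BJ)/6-31G(d), 14.7 kcal/mol at M06-2X/def2-TZVP, 8.8 kcal/mol at PBE0-D3(BJ)/def2-TZVP and 14.9 kcal/mol at ωB97M-V/def2-TZVP. Each shift is now taken against the level of the geometry. Taking them in turn, going from B3LYP-D3(BJ)/def2-SVP to B3LYP-D3(BJ)/6-31G(d)//B3LYP-D3(BJ)/def2-SVP, in electronic energy in the gas phase, moves the barrier, counted from the separated molecules, by 0.5 kcal/mol, which counts as about the same. Next, going from B3LYP-D3(BJ)/def2-SVP to PBE0-D3(BJ)/def2-TZVP//B3LYP-D3(BJ)/def2-SVP, in electronic energy in the gas phase, moves the barrier, counted from the separated molecules, by 0.7 kcal/mol, which counts as about the same. Finally, going from B3LYP-D3(BJ)/def2-SVP to M06-2X/def2-TZVP//B3LYP-D3(BJ)/def2-SVP, in electronic energy in the gas phase, raises the barrier, counted from the separated molecules, by 6.6 kcal/mol.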